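The bonds that have to be made and broken, named by their atom labels, are those of `[N-:9]=[N+:7]=[O:8].c1cc([C:5]#[CH:1])ccn1>>c1cc(-[c:5]2[n:9][n:7][o:8][cH:1]2)ccn1`. The step drawn here, read from left to right, is a 1,3-dipolar cycloaddition of nitrous oxide to an alkyne. On the left stand two molecules. Nitrous oxide is a chain of three atoms, N9, N7 and O8, drawn with a double bond from N9 to N7 and another from N7 to O8; the terminal N9 has a formal negative charge and the central N7 a formal positive charge. The alkyne is a pyridine ring with an ethynyl group on the ring carbon across from the ring nitrogen: C5 is the alkyne carbon joined to that ring carbon, and C1 is the alkyne end that carries a hydrogen. On the right stands one molecule, a pyridine ring bearing an oxadiazole ring, drawn with no formal charges. That new ring has five members: two carbons, two nitrogens and one oxygen. O8-C1 forms and N9-C5 forms, and these are the new bonds on the product side. O8-N7 drops to a single bond. C1-C5, a triple bond in the alkyne, drops to a double bond in a Kekulé drawing of the ring. Every atom of the left side stands in the product. The comparison is of electronic energies in the gas phase; each reaction energy is taken between the separate, relaxed molecules of the two sides; the geometries come from B3LYP-D3(BJ)/def2-SVP and stay the same at both levels. This step's reaction energy is -40.5 kcal/mol at B3LYP/def2-SVP and -44.7 kcal/mol at B3LYP-D3(BJ)/def2-SVP: the reaction energy shifts by -4.2 kcal/mol. Within the class, over 56 counted steps, the shift has its median at -5.3 kcal/mol; -6.6 kcal/mol to -4.1 kcal/mol holds eight of ten; this step, one of those counted, lies inside that span. As to a further step of the class, take 5.3 kcal/mol off the value at B3LYP/def2-SVP, and the result estimates that step's reaction energy at B3LYP-D3(BJ)/def2-SVP, usually to within 1.3 kcal/mol (how far that span reaches from its median); that margin is on the change of level alone. For this step the rule yields -40.5 kcal/mol less 5.3 kcal/mol, that is -45.8 kcal/mol; the value computed at B3LYP-D3(BJ)/def2-SVP is -44.7 kcal/mol, a gap of 1.1 kcal/mol, inside the margin.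

How often such an estimate holds was counted on some computed cases of the class; for further cases it may hold less often.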